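Which bonds change in the ring of six reacting atoms at the saddle point of this step, and how high is its barrier? The step as drawn is `[CH2:1]=[CH:4][CH:3]=[O:8].C1CO[CH:9]=[CH:6]C1>>C1CO[C@@H:9]2[O:8][CH:3]=[CH:4][CH2:1][C@@H:6]2C1`. The step drawn here, read from left to right, is a hetero-Diels-Alder reaction of a heterodiene with an alkene. The heterodiene is propenal, `[CH2:1]=[CH:4][CH:3]=[O:8]`: C1 is a methylene end double-bonded to C4, C4 is singly bonded to C3, and C3 carries one hydrogen and is double-bonded to O8. The alkene is dihydropyran, `[CH:6]1=[CH:9]OCCC1`, a six-membered ring with one oxygen. Its double bond is C6-C9: C9 carries one hydrogen and the ring oxygen, and C6 carries one hydrogen and a ring methylene group. The ring of reacting atoms at the saddle point runs through C1, C4, C3, O8, C9 and C6, and it is exo: the rest of the ring that holds C6 and C9 points away from C4 and C3. Two bonds form: C1-C6 joins the methylene end to the alkene, and O8-C9 joins the oxygen to the carbon beside the ring oxygen. C1-C4, C3-O8 and C6-C9 each drop to a single bond, and C4-C3 rises to a double bond. The product holds a new six-membered ring that shares C6-C9 with the old ring, and C9 now bears two oxygens, O8 and the old ring oxygen. One level throughout, B3LYP-D3(BJ)/def2-SVP, geometries and harmonic frequencies included; 298.15 K, ideal gases at 1 atm each; in this class two molecules meet at the saddle point; each barrier is taken from the separated molecules. To reach a free energy of activation the electronic barrier is corrected for zero-point energy, for thermal enthalpy and, through minus the temperature times its change, for entropy. This step's barrier goes from 16.8 kcal/mol in electronic energy to 31.5 kcal/mol in free energy: by +14.7 kcal/mol. By itself the entropy term is +13.6 kcal/mol: two molecules that moved freely are one unit at the saddle point, and that motion is now vibration. +14.6 kcal/mol is the median correction over 153 of the class's steps, and +13.8 kcal/mol to +15.5 kcal/mol holds four in five of them; the step told here lies inside that range. For a further step of the class: its electronic barrier plus 14.6 kcal/mol, margin 0.9 kcal/mol: enough in at least four of five counted steps. This step's own sum, 31.4 kcal/mol, misses the computed 31.5 kcal/mol by 0.1 kcal/mol: inside the margin.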